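`C=[C:7](N)/[C:2](=[CH:4]/C)[NH2:8]`

Read the reactant `C/[CH:4]=[C:2](\N)[C:7](N)=[CH2:6]` as drawn. It is a chain of four carbons carrying two double bonds, C4 to C2 and C7 to C6, joined through the C2-C7 single bond. Each inner carbon, C2 and C7, bears an amino group. C4 carries a methyl group and one hydrogen, and C6 is a plain methylene end. The nitrogen on C2 is N8 in the labelling of channel 1.

From this one molecule the drawing allows two things. In channel 2, `C/[CH:4]=[C:2](\N)[C:7](N)=[CH2:6]>>C[CH:4]1[CH2:6][C:7](N)=[C:2]1N`, the two outer carbons are joined. C4-C6 forms, C2-C4 drops to a single bond, C7-C6 drops to a single bond, and C2-C7 rises to a double bond. The product `CC1CC(N)=C1N` is a four-membered ring with both amino groups on its one double bond. In channel 1, `C=[C:7](N)/[C:2](=[CH:4]/C)[NH2:8]>>C=[C:7](N)[CH:4](C)[C-:2]=[NH2+:8]`, the skeleton is rearranged. C7-C4 forms and C2-C7 breaks, and the carbon that bears an amino group and the methylene end now sits on C4. C2-C4 drops to a single bond and C2-N8 rises to a double bond. The product `C=[C:7](N)[CH:4](C)[C-:2]=[NH2+:8]` is drawn with a negative formal charge on C2 and a positive one on N8.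

What would one say with only these drawings at hand? The forecaster reasoned that closing the ring should need the two ends to twist toward each other, and that this would give up the conjugation of the chain. It thought that the amino groups would help little, since the carbons that bear them should stay trigonal throughout. For the shift, the forecaster argued that cutting the middle bond of the chain should be the more demanding job, and that charge separated with no medium around it would add to the demand. It reasoned that the amino group on C2 could steady those charges, but that this should not be enough. The forecaster expected that the ring closure would have the lower barrier by a wide gap.

A word on conventions: barriers are counted from the reactant as the data set optimised it on its own; unless something else is named they are given in electronic energy, in the gas phase, at B3LYP-D3/TZVP. The energies are the RGD1 data set's own, at B3LYP-D3/TZVP; the set assigned each saddle point to its reaction with a trained classifier and reports no path followed from any of them at a DFT level; bond orders and charges are ours, at B3LYP-D3(BJ)/def2-SVP on the data set's geometries. As to which channel comes in below the other, the blind forecast that channel 2 would have the lower barrier holds: the barrier in electronic energy at B3LYP-D3/TZVP in the gas phase (above the reactant as the data set optimised it on its own) on channel 1, 71.3 kcal/mol, is higher than that on channel 2, 41.4 kcal/mol. The blind forecast of 30.0 kcal/mol for the gap by which channel 2 would lie below the other, both barriers taken in electronic energy at B3LYP-D3/TZVP in the gas phase (above the reactant as the data set optimised it on its own), came out 0.1 kcal/mol too large, which counts as a hit.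

Now each saddle point in turn. In channel 2 the reacting atoms form a ring of four atoms, and the optimised structure shows C4-C6 measuring 2.14 Å at the transition state of channel 2. On its position between the two sides, the transition state of channel 2 is late. In channel 1 three of the four labelled atoms, C2, C4 and C7, form a ring, with C2-N8 outside it. The migrating carbon is caught between its old and new partners: C2-C7 at the transition state of channel 1, 1.75 Å, is shorter than C7-C4, 1.83 Å. For this one, the transition state of channel 1 is central.

The charges give another look at the two saddle points; bond orders are Wiberg bond orders in the IAO basis and charges are IAO charges, at B3LYP-D3(BJ)/def2-SVP on the data set's geometries. The ends that meet in the ring closure are C4 with a charge of -0.13 e at the transition state of channel 2 and C6 with a charge of -0.32 e. The three-atom ring of the shift has C2 with a charge of -0.13 e at the transition state of channel 1, C7 with a charge of 0.17 e and C4 with a charge of -0.06 e.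

What do the products come to? In the calculation, the reaction energy in electronic energy at B3LYP-D3/TZVP in the gas phase (between the molecules of the two sides, each as the data set optimised it on its own) on channel 1, 35.5 kcal/mol, is higher than that on channel 2, 12.6 kcal/mol.

That leaves the comparison of the barriers themselves: the barrier in electronic energy at B3LYP-D3/TZVP in the gas phase (above the reactant as the data set optimised it on its own) of channel 2 lies 29.9 kcal/mol below that of channel 1. Computed this way, channel 2 has the lower barrier of the two channels told here.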